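`COC(=O)c1ccc([C:6]2=[CH:5][C@@H:1]3O[C@H:8]2[CH:2]=[CH:4]3)cc1`

Two single bonds, C1-C4 and C8-C2, have to break in `COC(=O)c1ccc([C:6]2=[CH:5][C@@H:1]3O[C@H:8]2[CH:2]=[CH:4]3)cc1>>COC(=O)c1ccc(-[c:6]2[cH:5][cH:1]o[cH:8]2)cc1.[CH:4]#[CH:2]`, and no new bond has to form between atoms that start apart. The reactant has a six-membered carbon ring, C1, C5, C6, C8, C2 and C4, and an oxygen bridges C1 and C8. The aryl group with its ester stands on C6, and it stays there in the product. The remaining changes are changes of order. C1-C5 rises to a double bond, C6-C8 rises to a double bond, and C5-C6 drops to a single bond. C2-C4 rises to a triple bond, and these two carbons leave as `C#C`. C1, C5, C6, C8 and the oxygen make up the five-membered ring of `COC(=O)c1ccc(-c2ccoc2)cc1`. As drawn, from left to right, this step is a retro-Diels-Alder loss of an alkyne from a 7-oxanorbornadiene to a furan.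

The saddle point and the minima on both sides were optimised at B3LYP-D3(BJ)/def2-SVP, and every other level here is a single point on those geometries. How high is the barrier at that level, and what does a change of level do to it? By how much do the two sides of the step differ in energy? Barriers are counted from the reactant at its lowest located minimum; unless something else is named they are given in electronic energy, in the gas phase, at B3LYP-D3(BJ)/def2-SVP.

Two of the five other levels share a basis set, and they come first. In electronic energy in the gas phase, the change from B3LYP-D3(BJ)/def2-SVP to B3LYP/6-31G(d)//B3LYP-D3(BJ)/def2-SVP raises the barrier, counted from the reactant at its lowest located minimum, by 2.3 kcal/mol. For the second of this pair, in electronic energy in the gas phase, the change from B3LYP-D3(BJ)/def2-SVP to B3LYP-D3(BJ)/6-31G(d)//B3LYP-D3(BJ)/def2-SVP raises the barrier, counted from the reactant at its lowest located minimum, by 2.0 kcal/mol. Three levels remain, each built on a functional of its own. For the first of them, in electronic energy in the gas phase, the change from B3LYP-D3(BJ)/def2-SVP to M06-2X/6-311+G(d,p)//B3LYP-D3(BJ)/def2-SVP raises the barrier, counted from the reactant at its lowest located minimum, by 1.6 kcal/mol. For the second, which keeps the basis set of the geometry's own level, in electronic energy in the gas phase, the change from B3LYP-D3(BJ)/def2-SVP to PBE0-D3(BJ)/def2-SVP//B3LYP-D3(BJ)/def2-SVP raises the barrier, counted from the reactant at its lowest located minimum, by 5.6 kcal/mol. For the third, in electronic energy in the gas phase, the change from B3LYP-D3(BJ)/def2-SVP to ωB97X-D/def2-TZVP//B3LYP-D3(BJ)/def2-SVP raises the barrier, counted from the reactant at its lowest located minimum, by 5.4 kcal/mol.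

Now the barriers themselves, level by level. On the geometries optimised at B3LYP-D3(BJ)/def2-SVP, the saddle point's and those of the minima on both sides, the barrier in electronic energy above the reactant at its lowest located minimum in the gas phase comes to 36.9 kcal/mol at B3LYP-D3(BJ)/def2-SVP, 39.2 kcal/mol at B3LYP/6-31G(d), 38.9 kcal/mol at B3LYP-D3(BJ)/6-31G(d), 38.4 kcal/mol at M06-2X/6-311+G(d,p), 42.5 kcal/mol at PBE0-D3(BJ)/def2-SVP and 42.3 kcal/mol at ωB97X-D/def2-TZVP.

Now the reaction energies. The calculation assigns the step a 15.2 kcal/mol reaction energy in electronic energy between the separate, relaxed molecules of the two sides at B3LYP-D3(BJ)/def2-SVP in the gas phase. Next comes a 13.0 kcal/mol reaction energy in electronic energy between the separate, relaxed molecules of the two sides at B3LYP/6-31G(d)//B3LYP-D3(BJ)/def2-SVP in the gas phase, and beside it stands an 18.6 kcal/mol reaction energy in electronic energy between the separate, relaxed molecules of the two sides at B3LYP-D3(BJ)/6-31G(d)//B3LYP-D3(BJ)/def2-SVP in the gas phase. The third value is a 14.2 kcal/mol reaction energy in electronic energy between the separate, relaxed molecules of the two sides at M06-2X/6-311+G(d,p)//B3LYP-D3(BJ)/def2-SVP in the gas phase. Last come a 24.4 kcal/mol reaction energy in electronic energy between the separate, relaxed molecules of the two sides at PBE0-D3(BJ)/def2-SVP//B3LYP-D3(BJ)/def2-SVP in the gas phase and a 15.4 kcal/mol reaction energy in electronic energy between the separate, relaxed molecules of the two sides at ωB97X-D/def2-TZVP//B3LYP-D3(BJ)/def2-SVP in the gas phase.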